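As drawn, `O=C[C@@H:7]([O:2][CH:5]=[CH2:8])[CH:3]=[CH2:9]` is an ether whose oxygen O2 joins two carbon fragments. On one side stands the vinyl group of C5 and C8. On the other stands C7, which carries an aldehyde group and the vinyl group of C3 and C9. In the product `O=C/[CH:7]=[CH:3]/[CH2:9][CH2:8][CH:5]=[O:2]` the chain has been rebuilt. C8-C9 forms and O2-C7 breaks. C5-O2 rises to a double bond and C7-C3 rises to a double bond, while C8-C5 drops to a single bond and C3-C9 drops to a single bond. At the saddle point the reacting atoms form a ring of six atoms, a chair, with the aldehyde group on C7 s-cis to the forming C7-C3 double bond.

What height would one give this climb from the structures alone? The forecaster reasoned that C7 would take on partial radical or cationic character as its bond to oxygen loosens. It reasoned that the neighbouring aldehyde should help there, and that this help would be partly offset by a weak stabilisation lost from the reactant. The chair was expected to cost nothing extra, so the barrier should lie somewhat under that of an unsubstituted parent.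

Which way should the energy balance go? The forecaster argued that a strong new carbonyl group would pay for the bonds given up. It expected the new double bond next to the aldehyde to add some further stabilisation.

A convention comes before any energy: unless something else is named, an energy here is an electronic energy at ωB97M-V/def2-TZVP on geometries from B3LYP-D3(BJ)/def2-SVP in the gas phase, and a barrier is counted from the reactant at its lowest located minimum. For this saddle point the calculation finds a barrier in electronic energy above the reactant at its lowest located minimum at ωB97M-V/def2-TZVP//B3LYP-D3(BJ)/def2-SVP in the gas phase that comes to 31.4 kcal/mol. As to the height, the blind forecast of 27.0 kcal/mol for the barrier in electronic energy above the reactant at its lowest located minimum at ωB97M-V/def2-TZVP//B3LYP-D3(BJ)/def2-SVP in the gas phase lies 4.4 kcal/mol under the calculated value. The energy balance of the step is a reaction energy in electronic energy between the separate, relaxed molecules of the two sides at ωB97M-V/def2-TZVP//B3LYP-D3(BJ)/def2-SVP in the gas phase that comes to -23.6 kcal/mol. The blind forecast of -21.0 kcal/mol for the reaction energy in electronic energy between the separate, relaxed molecules of the two sides at ωB97M-V/def2-TZVP//B3LYP-D3(BJ)/def2-SVP in the gas phase lies 2.6 kcal/mol over the calculated value.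

What does the kind of energy do to the barrier? Zero-point energy is the vibrational energy that a molecule keeps even in its lowest vibrational state. With it included, going from electronic energy to electronic energy with zero-point energy at B3LYP-D3(BJ)/def2-SVP in the gas phase moves the barrier, counted from the reactant at its lowest located minimum, by 0.9 kcal/mol, which counts as about the same. One kind further, going from electronic energy to enthalpy at B3LYP-D3(BJ)/def2-SVP in the gas phase lowers the barrier, counted from the reactant at its lowest located minimum, by 1.4 kcal/mol. The harmonic free energy yields a barrier in free energy (harmonic, 1 atm) above the reactant at its lowest located minimum at ωB97M-V/def2-TZVP//B3LYP-D3(BJ)/def2-SVP in the gas phase that comes to 31.8 kcal/mol. With the other treatment of the low modes the result is a barrier in free energy (low modes after Grimme, 1 atm) above the reactant at its lowest located minimum at ωB97M-V/def2-TZVP//B3LYP-D3(BJ)/def2-SVP in the gas phase that comes to 31.2 kcal/mol. For the other standard state, going from electronic energy to free energy (low modes after Grimme, 1 M) at B3LYP-D3(BJ)/def2-SVP in the gas phase moves the barrier, counted from the reactant at its lowest located minimum, by 0.2 kcal/mol, which counts as about the same.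

From where else can the count start? Following the path back from the saddle point ends in a minimum of its own, and from there the calculation has a barrier in electronic energy above the minimum at the reactant end of the path at ωB97M-V/def2-TZVP//B3LYP-D3(BJ)/def2-SVP in the gas phase that comes to 29.5 kcal/mol.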